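Which bonds have to be made and broken in `COC(=O)c1ccc(/[CH:5]=[CH:6]/[CH2:7][N:9]=[N+:3]=[N-:4])cc1>>COC(=O)c1ccc([C@@H:5]([CH:6]=[CH2:7])[N:4]=[N+:3]=[N-:9])cc1`?

The step drawn here, read from left to right, is a [3,3]-sigmatropic shift of an allylic azide (Winstein rearrangement).

N4-C5 is the bond to be made, and N9-C7 is the bond to be broken. In the reactant, N9 is the azide nitrogen attached to the carbon chain, and N4 is the free terminal nitrogen of the same azide.

What does the reactant carry at these atoms? It is a methyl benzoate with a three-carbon chain on the ring carbon para to the ester group. C5 is attached to that ring and bears one hydrogen. C5 is doubly bonded to C6, which also bears one hydrogen, and the double bond is drawn trans. C7 is a methylene carbon between C6 and N9.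

How are the reacting atoms connected? They form one unbranched chain in the order N4, N3, N9, C7, C6, C5, and the two ends of this chain are the atoms that become bonded.

What changes between the carbons? C6-C5 drops to a single bond, and C7-C6 rises to a double bond.

What is drawn between the nitrogens? N3-N4 and N9-N3 are double bonds on both sides of the arrow, and N3 bears the formal positive charge on both sides. The formal negative charge stands on N4 in the reactant and on N9 in the product.

What does each carbon bear in the product? C5 is a stereocentre with a hydrogen, the aromatic ring, the new vinyl group and the azide attached through N4. C7 is the terminal methylene carbon of that vinyl group, with no nitrogen on it.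

Electronic energies in the gas phase, barriers from the reactant at its lowest located minimum; both levels on geometries from B3LYP-D3(BJ)/def2-SVP. +2.5 kcal/mol: by so much this step's barrier moves from B3LYP-D3(BJ)/def2-SVP, 25.7 kcal/mol, to ωB97M-V/def2-TZVP, 28.2 kcal/mol. Eight of ten of the 46 steps of its class computed alike show a move between +2.3 kcal/mol and +3.3 kcal/mol, with a median of +2.6 kcal/mol: this step lies inside that span. For a next step of this class computed alike: add the class's median to the barrier at B3LYP-D3(BJ)/def2-SVP and allow for 0.7 kcal/mol: in eight of ten or more of these steps the sum lay that near the barrier at ωB97M-V/def2-TZVP. For this step too the sum came within the allowance: 28.3 kcal/mol, 0.1 kcal/mol from its barrier at ωB97M-V/def2-TZVP; without the median added the miss is 2.5 kcal/mol; this step is one of the 46 steps counted.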